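`O=[C:4]=[CH:6]Cl.FC(F)[CH:5]=[O:2]`

Bonds to make: C6-C5 and C4-O2; double bonds to open: C6-C4 and C5-O2; the drawing: `O=[C:4]=[CH:6]Cl.FC(F)[CH:5]=[O:2]>>O=[C:4]1[C@H:6](Cl)[C@@H:5](C(F)F)[O:2]1`. As drawn, from left to right, this step is a [2+2] cycloaddition of a ketene with a carbonyl compound to a beta-lactone. Left side, two molecules. The ketene `O=[C:4]=[CH:6]Cl` has C4 as its central carbon and C6 as its end carbon, and chlorine sits on C6. The aldehyde `[O:2]=[CH:5]C(F)F` has its carbonyl group between C5 and O2, and a difluoromethyl group sits on C5. Right side, one molecule: the beta-lactone `O=[C:4]1[O:2][C@H:5](C(F)F)[C@H:6]1Cl`, with a four-membered ring of three carbons and one oxygen. Note for later: C6-C5 forms between the end carbon of the ketene and the aldehyde carbon. C4-O2 forms between the central ketene carbon and the aldehyde oxygen. C6-C4 drops to a single bond, and C5-O2 drops to a single bond. C6 and C5 are stereocentres in the product, each drawn with a set configuration. The class is one in which two molecules become one; the level is B3LYP-D3(BJ)/def2-SVP in the gas phase, for geometries and harmonic frequencies too; each reaction energy is the difference between the separate, relaxed molecules of the two sides: what the product side has, less what the reactant side has; 298.15 K, every species an ideal gas at 1 atm. A correction of +18.0 kcal/mol leads from this step's reaction energy of -41.8 kcal/mol in electronic energy to -23.8 kcal/mol in free energy. +14.5 kcal/mol is the entropy term by itself: two freely moving molecules have become one, which trades translation and rotation for vibration; beside the entropy term stands +3.5 kcal/mol of zero-point energy and thermal enthalpy. Over all 22,021 computed steps in which two molecules become one, whatever their class, none larger than 28 non-hydrogen atoms, the median of the corrections is +18.1 kcal/mol and four in five fall between +16.1 kcal/mol and +19.7 kcal/mol; where no class is known, add 18.1 kcal/mol to the electronic reaction energy and keep a margin of 2.0 kcal/mol. The margin is too narrow for some kinds of joining, though, whose correction is only about 15 kcal/mol. Set apart as this class, 383 counted steps show a median correction of +18.2 kcal/mol, with +17.1 kcal/mol to +19.0 kcal/mol for four in five; the step told here stands inside that range. The class's rule gives a further step's reaction energy in free energy as its electronic reaction energy plus 18.2 kcal/mol, give or take 1.1 kcal/mol, as far as that range reaches from the median; what the margin covers is the correction's spread, not the error of a reaction energy. The coarser rule, worked on this step, gives -23.7 kcal/mol where the calculation has -23.8 kcal/mol: 0.1 kcal/mol apart, inside the coarser rule's margin of 2.0 kcal/mol. The class's rule on this step: -41.8 kcal/mol plus 18.2 kcal/mol gives -23.6 kcal/mol, 0.2 kcal/mol from the computed -23.8 kcal/mol, inside the class's margin of 1.1 kcal/mol; of the two the rule by the count of molecules lands nearer.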